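How high is the barrier of the step below, and by how much does that number differ from one level of theory to another?

The ring in which the bonds change is the ring of the saddle point of `CC(C)(C)/[CH:7]=[CH:3]/[CH:6]=[CH2:5].N#C[C:4]#[CH:9]>>CC(C)(C)[C@@H:7]1[CH:3]=[CH:6][CH2:5][C:4](C#N)=[CH:9]1`: six reacting atoms, C5, C6, C3, C7, C9 and C4. As drawn, from left to right, this step is a Diels-Alder reaction with an alkyne as the dienophile. The diene carries the tert-butyl group on C7 and ends in the methylene carbon C5. The alkyne carries the cyano group on C4, and C9 bears a hydrogen. C5-C4 forms and C7-C9 forms, so the product holds a ring of six carbons. C6-C3 rises to a double bond, while C5-C6 and C3-C7 each drop to a single bond. C4-C9, triple as drawn in the alkyne, is a double bond in the product.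

The saddle point and the minima on both sides were optimised at B3LYP-D3(BJ)/def2-SVP, the geometry's own level. Every other level is a single point on those geometries. Unless something else is named, barriers are counted from the separated molecules and given in electronic energy, in the gas phase, at B3LYP-D3(BJ)/def2-SVP. Two things are open. What does going to each other level do to the barrier? And what does the barrier come to at each level?

For a change of basis set alone, set against B3LYP-D3(BJ)/def2-SVP, B3LYP-D3(BJ)/6-31G(d)//B3LYP-D3(BJ)/def2-SVP lowers the barrier, counted from the separated molecules, by 1.2 kcal/mol; both barriers are in electronic energy in the gas phase. For a change of functional alone, set against B3LYP-D3(BJ)/def2-SVP, PBE0-D3(BJ)/def2-SVP//B3LYP-D3(BJ)/def2-SVP lowers the barrier, counted from the separated molecules, by 1.6 kcal/mol; both barriers are in electronic energy in the gas phase. Two single points remain, and they share one functional with two basis sets. Of these two, set against B3LYP-D3(BJ)/def2-SVP, M06-2X/6-31G(d)//B3LYP-D3(BJ)/def2-SVP raises the barrier, counted from the separated molecules, by 2.8 kcal/mol; both barriers are in electronic energy in the gas phase. The other one completes the shifts: set against B3LYP-D3(BJ)/def2-SVP, M06-2X/6-311+G(d,p)//B3LYP-D3(BJ)/def2-SVP raises the barrier, counted from the separated molecules, by 4.2 kcal/mol; both barriers are in electronic energy in the gas phase.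

Now the barriers themselves, in the same order of levels, beginning with the geometry's own level. The step has a barrier of 14.5 kcal/mol in electronic energy above the separated molecules at B3LYP-D3(BJ)/def2-SVP in the gas phase. The change of basis set alone leaves it with a barrier of 13.3 kcal/mol in electronic energy above the separated molecules at B3LYP-D3(BJ)/6-31G(d)//B3LYP-D3(BJ)/def2-SVP in the gas phase. The change of functional alone gives a barrier of 12.9 kcal/mol in electronic energy above the separated molecules at PBE0-D3(BJ)/def2-SVP//B3LYP-D3(BJ)/def2-SVP in the gas phase. The remaining pair opens with a barrier of 17.3 kcal/mol in electronic energy above the separated molecules at M06-2X/6-31G(d)//B3LYP-D3(BJ)/def2-SVP in the gas phase. It closes with a barrier of 18.7 kcal/mol in electronic energy above the separated molecules at M06-2X/6-311+G(d,p)//B3LYP-D3(BJ)/def2-SVP in the gas phase.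

One question remains: how do the two sides of the step stand in energy at each level? The calculation starts from a -66.0 kcal/mol reaction energy in electronic energy between the separate, relaxed molecules of the two sides at B3LYP-D3(BJ)/def2-SVP in the gas phase. The change of basis set alone brings a -66.9 kcal/mol reaction energy in electronic energy between the separate, relaxed molecules of the two sides at B3LYP-D3(BJ)/6-31G(d)//B3LYP-D3(BJ)/def2-SVP in the gas phase. The change of functional alone brings a -76.6 kcal/mol reaction energy in electronic energy between the separate, relaxed molecules of the two sides at PBE0-D3(BJ)/def2-SVP//B3LYP-D3(BJ)/def2-SVP in the gas phase. Next comes a -69.6 kcal/mol reaction energy in electronic energy between the separate, relaxed molecules of the two sides at M06-2X/6-31G(d)//B3LYP-D3(BJ)/def2-SVP in the gas phase. The final single point has a -65.1 kcal/mol reaction energy in electronic energy between the separate, relaxed molecules of the two sides at M06-2X/6-311+G(d,p)//B3LYP-D3(BJ)/def2-SVP in the gas phase.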